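I start with the ring of atoms in which the bonds change, and for that I need the drawing: `FC(F)(F)[C:7]([C@H:4](c1ccccc1)[CH2:2][CH:1]=[CH2:9])=[CH2:6]>>FC(F)(F)/[C:7](=[CH:4]\c1ccccc1)[CH2:6][CH2:9][CH:1]=[CH2:2]`. I walk along the chain of the reactant. C9 is a methylene end, doubly bonded to C1. C1 is joined to C2, C2 to C4, C4 to C7, and C7 is doubly bonded to the methylene end C6. That makes six carbons in a row, open at both ends. C4 carries the phenyl group and a hydrogen. C7 carries the trifluoromethyl group.

Now I read the product. C9-C6 is the new bond. C2-C4 breaks. C1-C2 rises to a double bond. C4-C7 rises to a double bond. C9-C1 drops to a single bond. C7-C6 drops to a single bond. I count one bond formed and one broken, and the two sides are isomers. As drawn, from left to right, this step is a Cope rearrangement. At the saddle point the reacting atoms form a ring of six atoms, and its shape is a chair.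

The saddle point and the minima on both sides were optimised at B3LYP-D3(BJ)/def2-SVP in the gas phase. Every other level here is a single point on those structures. That leaves me with open questions. How high is the barrier at the level of the optimisation? What does each other level give for this saddle point? What energy lies between the two sides?

Unless something else is named, an energy here is an electronic energy at B3LYP-D3(BJ)/def2-SVP in the gas phase, and a barrier is counted from the reactant at its lowest located minimum. I begin by writing down a barrier of 28.7 kcal/mol in electronic energy above the reactant at its lowest located minimum at B3LYP-D3(BJ)/def2-SVP in the gas phase. The next single point comes to a barrier of 31.1 kcal/mol in electronic energy above the reactant at its lowest located minimum at B3LYP/def2-SVP//B3LYP-D3(BJ)/def2-SVP in the gas phase. Another level yields a barrier of 31.0 kcal/mol in electronic energy above the reactant at its lowest located minimum at PBE0-D3(BJ)/def2-TZVP//B3LYP-D3(BJ)/def2-SVP in the gas phase. I note a barrier of 35.7 kcal/mol in electronic energy above the reactant at its lowest located minimum at ωB97X-D/def2-SVP//B3LYP-D3(BJ)/def2-SVP in the gas phase next. Then comes a barrier of 36.2 kcal/mol in electronic energy above the reactant at its lowest located minimum at ωB97X-D/6-311+G(d,p)//B3LYP-D3(BJ)/def2-SVP in the gas phase. The last barrier on my list is a barrier of 36.6 kcal/mol in electronic energy above the reactant at its lowest located minimum at ωB97X-D/def2-TZVP//B3LYP-D3(BJ)/def2-SVP in the gas phase.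

Now the two sides, in the same order of levels. I begin with a reaction energy of -2.5 kcal/mol in electronic energy between the separate, relaxed molecules of the two sides at B3LYP-D3(BJ)/def2-SVP in the gas phase. Next on my list stands a reaction energy of -3.9 kcal/mol in electronic energy between the separate, relaxed molecules of the two sides at B3LYP/def2-SVP//B3LYP-D3(BJ)/def2-SVP in the gas phase. Then I write a reaction energy of -1.1 kcal/mol in electronic energy between the separate, relaxed molecules of the two sides at PBE0-D3(BJ)/def2-TZVP//B3LYP-D3(BJ)/def2-SVP in the gas phase. After that comes a reaction energy of -1.3 kcal/mol in electronic energy between the separate, relaxed molecules of the two sides at ωB97X-D/def2-SVP//B3LYP-D3(BJ)/def2-SVP in the gas phase. I add a reaction energy of -0.1 kcal/mol in electronic energy between the separate, relaxed molecules of the two sides at ωB97X-D/6-311+G(d,p)//B3LYP-D3(BJ)/def2-SVP in the gas phase. I close the list with a reaction energy of -0.4 kcal/mol in electronic energy between the separate, relaxed molecules of the two sides at ωB97X-D/def2-TZVP//B3LYP-D3(BJ)/def2-SVP in the gas phase.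

One thing remains: how big is each shift in the barrier? I take the levels one at a time, in the same order. Set against B3LYP-D3(BJ)/def2-SVP, B3LYP/def2-SVP//B3LYP-D3(BJ)/def2-SVP raises the barrier, counted from the reactant at its lowest located minimum, by 2.3 kcal/mol, both in electronic energy in the gas phase. I go on to the next entry. Set against B3LYP-D3(BJ)/def2-SVP, PBE0-D3(BJ)/def2-TZVP//B3LYP-D3(BJ)/def2-SVP raises the barrier, counted from the reactant at its lowest located minimum, by 2.3 kcal/mol, both in electronic energy in the gas phase. Three entries remain on my list. Set against B3LYP-D3(BJ)/def2-SVP, ωB97X-D/def2-SVP//B3LYP-D3(BJ)/def2-SVP raises the barrier, counted from the reactant at its lowest located minimum, by 7.0 kcal/mol, both in electronic energy in the gas phase. Now the second of those three. Set against B3LYP-D3(BJ)/def2-SVP, ωB97X-D/6-311+G(d,p)//B3LYP-D3(BJ)/def2-SVP raises the barrier, counted from the reactant at its lowest located minimum, by 7.5 kcal/mol, both in electronic energy in the gas phase. I finish with the third. Set against B3LYP-D3(BJ)/def2-SVP, ωB97X-D/def2-TZVP//B3LYP-D3(BJ)/def2-SVP raises the barrier, counted from the reactant at its lowest located minimum, by 7.9 kcal/mol, both in electronic energy in the gas phase.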